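The reacting atoms carry their labels in `CC(C)(c1cccc(F)c1)[C:7]#[CH:3].C[S:8][OH:9]>>CC(C)(c1cccc(F)c1)/[CH:7]=[CH:3]/[S@@:8](C)=[O:9]`. The step drawn here, read from left to right, is a syn addition of a sulfenic acid to an alkyne over five centres, giving the vinyl sulfoxide. In the alkyne `[CH:3]#[C:7]C(C)(C)c1cccc(F)c1`, C3 is the terminal carbon and bears a hydrogen, while C7 is bonded to a carbon that holds two methyl groups and a phenyl ring with fluorine meta to the point of attachment. In the sulfenic acid `C[S:8][OH:9]`, S8 bears a methyl group and O9, and O9 bears H9. The O9-H9 bond breaks, and H9 passes from O9 to C7, where the C7-H9 bond forms. At the terminal carbon of the alkyne, the C3-S8 bond forms. The C7-C3 triple bond becomes the double bond of the vinyl sulfoxide `C[S@@:8](=[O:9])/[CH:3]=[CH:7]/C(C)(C)c1cccc(F)c1`. In this product, S8 has three neighbours, namely the methyl carbon, C3 and O9, and it is drawn as a stereocentre with a defined configuration. The sulfur-oxygen bond is drawn double, and S8 is the sole neighbour of O9. Across the C7-C3 double bond, S8 stands trans to the carbon with the two methyl groups and cis to H9.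

Each barrier stands above the separated molecules; no structure was relaxed in a solvent model: each such model acts on the gas-phase geometries as they are; the level is B3LYP-D3(BJ)/def2-SVP throughout, and the kind of energy is electronic. In the gas phase this step's barrier is 8.4 kcal/mol; in a conductor-like polarizable continuum model of toluene it is 10.0 kcal/mol, a shift of +1.6 kcal/mol with the change of medium. Across the 338 steps counted in this class, this change of medium moves the barrier by +1.8 kcal/mol in the median; +1.4 kcal/mol to +2.1 kcal/mol covers eight of ten steps; this step belongs to those counted and lies within that span. Should a further step of the class come up, the estimate of the barrier in the conductor-like model of toluene is the value in the gas phase plus 1.8 kcal/mol, plus or minus 0.4 kcal/mol (so far does the span reach from its median); no error of a continuum model is in that margin, only the spread of the shift. Carried out on this step, the rule gives 8.4 kcal/mol plus 1.8 kcal/mol, that is 10.2 kcal/mol, and the calculation in the conductor-like model of toluene has 10.0 kcal/mol; the two lie 0.2 kcal/mol apart, inside the margin; the barrier in the gas phase, left as it is, lies 1.6 kcal/mol from the value computed in the conductor-like model of toluene.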